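Start with the ring of atoms in which the bonds change, and read it off the reaction as drawn: `C[C:2](C)=[S+:9][O-:7].[CH:5]#[CH:6]>>C[C:2]1(C)[S:9][O:7][CH:6]=[CH:5]1`. Which atoms are they? At the transition state the reacting atoms form a ring of five: C2, S9, O7, C6 and C5.

Now take the two molecules on the left, one at a time. In the one with the sulfur, C2 carries two methyl groups and a double bond to S9. S9 has a formal positive charge and carries O7, an oxygen with a formal negative charge. So you have a chain of three atoms, with C2 at one end and O7 at the other. The second molecule is acetylene: C5 and C6 are joined by a triple bond, and each carries one hydrogen.

What has to happen to get to the right-hand side? Look at the two ends of the chain, because those are the atoms that gain a new partner. Two bonds form: C2-C5 and O7-C6. No bond breaks as drawn, and every atom of both molecules is still there in the product. C2-S9 drops to a single bond, and C5-C6 drops to a double bond.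

And what do you get? The product is a neutral ring. C2 now has four single bonds, to its two methyl groups, to S9 and to C5. S9 is bonded to C2 and O7, O7 to S9 and C6, and C6 to C5 by the one double bond that is left. The formal charges on S9 and O7 are gone from the drawing.

All of this is one step with one saddle point. How high is it?

Each number in a solvent rests on single points at the gas-phase geometries, in electronic energy at B3LYP-D3(BJ)/def2-SVP, and is set against the gas phase; the barrier is counted from the complex of the two partners; up to 0.5 kcal/mol counts as about the same. The step has a barrier of 22.2 kcal/mol in the gas phase. In acetonitrile the conductor-like model raises the barrier by 1.3 kcal/mol and SMD raises it by 0.5 kcal/mol: the second counts as about the same as in the gas phase. In toluene the conductor-like model raises the barrier by 0.7 kcal/mol and SMD raises it by 0.1 kcal/mol: the second counts as about the same as in the gas phase. Acetonitrile leaves the barrier 0.6 kcal/mol above where toluene leaves it, both in the conductor-like model. By charge is meant the IAO charge. The labelled atoms are C2, S9 and O7 of the sulfur partner and C5 and C6 of acetylene, and at them C2-C5 and O7-C6 form, C2-S9 drops to a single bond and C5-C6 drops to a double bond. Signs aside, the labelled atoms bear 0.44 e less charge at the transition state than at the reactant end of the path. In every 100 steps computed alike whose labelled atoms bear over 0.10 e less charge, signs aside, at the transition state, acetonitrile in the conductor-like model lowers the barrier in 31, raises it in 33 and leaves it about the same in 36: this step belongs to the 33 with the higher barrier; in SMD acetonitrile leaves this step's barrier about the same.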